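The azide `Clc1ccc([N:6]=[N+:7]=[N-:9])cc1` presents three nitrogens in a row. N6 carries the para-chlorophenyl ring, N7 stands between its two neighbours with a formal positive charge, and N9 is the bare end of the chain with a formal negative charge. The chlorine stands on the ring position opposite the carbon bound to N6. The alkene `C/[CH:8]=[CH:2]/CC#N` offers two reacting carbons, with their substituents drawn trans. C8 bears a methyl group and one hydrogen. C2 bears one hydrogen and a cyanomethyl group, and one methylene carbon lies between C2 and the cyano group.

Each end of the azide must find one end of the alkene, and that can happen in two ways. Path 1 is the pairing `Clc1ccc([N:6]=[N+:7]=[N-:9])cc1.C/[CH:8]=[CH:2]/CC#N>>C[C@@H:8]1[N:6](c2ccc(Cl)cc2)[N:7]=[N:9][C@H:2]1CC#N`: N6-C8 forms and N9-C2 forms, and the product is `C[C@H]1[C@H](CC#N)N=NN1c1ccc(Cl)cc1`. Path 2 is the pairing `Clc1ccc([N:6]=[N+:7]=[N-:9])cc1.C/[CH:8]=[CH:2]/CC#N>>C[C@@H:8]1[N:9]=[N:7][N:6](c2ccc(Cl)cc2)[C@H:2]1CC#N`: N6-C2 forms and N9-C8 forms, and the product is `C[C@@H:8]1[N:9]=[N:7][N:6](c2ccc(Cl)cc2)[C@H:2]1CC#N`. On each path C8-C2 drops to a single bond, and N6-N7 drops to a single bond as well. In both drawn products the five-membered ring holds N6, N7, N9, C2 and C8, the aryl group stays on N6, and C8 and C2 are both drawn as stereocentres. What separates the two products is the ring neighbour of N6. In the product of path 1 that carbon is C8, with its methyl group, and in the product of path 2 it is C2, with its cyanomethyl group.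

The forecaster reasoned that the methyl group on C8 would push electron density toward C2, and that C2 would then be the more nucleophilic alkene carbon. The forecaster thought that N9 would be the azide end most ready to accept density from such a carbon. The forecaster argued that pairing N9 with C2 and N6 with C8 would match this polarization. The forecaster judged that the aryl group on N6 would sit better beside the methyl carbon C8 than beside the carbon with the nitrile chain. The forecaster expected that path 1 would have the lower barrier.

Unless something else is named, an energy here is an electronic energy at ωB97M-V/def2-TZVP on geometries from B3LYP-D3(BJ)/def2-SVP in the gas phase and a barrier is counted from the separated molecules. The blind forecast that path 1 would have the lower barrier does not hold: the barrier in electronic energy above the separated molecules at ωB97M-V/def2-TZVP//B3LYP-D3(BJ)/def2-SVP in the gas phase on path 1, 18.7 kcal/mol, and that on path 2, 19.4 kcal/mol, are about the same.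

On each path the reacting atoms form a ring of five atoms at the transition state. Consider the two forming bonds on path 1, where N6-C8 at the transition state of path 1, 2.16 Å, is longer than N9-C2, 2.12 Å. Path 2 pairs the nitrogens with the opposite carbons, and there N9-C8 at the transition state of path 2, 2.08 Å, is shorter than N6-C2, 2.17 Å.

How far have these bonds come? By bond order is meant the Wiberg bond order in the IAO basis, at B3LYP-D3(BJ)/def2-SVP. On that count, the two paths are about the same in the mean share of their change in bond order that the two forming bonds have made and the synchronicity, all at the transition state. As to the place of the saddle points along the path, the transition state is early in both paths.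

Put as a gap, the barrier in electronic energy above the separated molecules at ωB97M-V/def2-TZVP//B3LYP-D3(BJ)/def2-SVP in the gas phase of path 2 and that of path 1 lie 0.7 kcal/mol apart, which counts as about the same. Path 1 and path 2 lie too close to name a winner. Turning from the saddle points to the two products, the reaction energy in electronic energy between the separate, relaxed molecules of the two sides at ωB97M-V/def2-TZVP//B3LYP-D3(BJ)/def2-SVP in the gas phase on path 1, -31.8 kcal/mol, and that on path 2, -31.4 kcal/mol, are about the same. A last comparison comes from the method that supplied the geometries, where the barrier in electronic energy above the separated molecules at B3LYP-D3(BJ)/def2-SVP in the gas phase on path 1, 12.2 kcal/mol, and that on path 2, 13.0 kcal/mol, are about the same.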